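`[CH:6]#[CH:1].c1cncc([S:7][OH:8])c1>>c1cncc([S@:7]([CH:1]=[CH2:6])=[O:8])c1`

`[CH:6]#[CH:1].COC(=O)C[S:7][OH:8]>>COC(=O)C[S@:7]([CH:1]=[CH2:6])=[O:8]`

Taken from left to right as drawn, each of the two reactions is a syn addition of a sulfenic acid to an alkyne over five centres, giving the vinyl sulfoxide.

Both reactions share the same alkyne, with its carbons C1 and C6, and the same reacting end on the sulfenic acid, where S7 carries O8 and O8 carries H8. On the left-hand side of the 3-pyridyl member stand the alkyne and the sulfenic acid `[OH:8][S:7]c1cccnc1`; on its right-hand side stands one molecule, the vinyl sulfoxide `[CH2:6]=[CH:1][S@:7](=[O:8])c1cccnc1`. The (methoxycarbonyl)methyl member has the alkyne and the sulfenic acid `COC(=O)C[S:7][OH:8]` on its left-hand side and the vinyl sulfoxide `[CH2:6]=[CH:1][S@:7](=[O:8])CC(=O)OC` on its right-hand side. In both, the right-hand side has two new bonds, C1-S7 and C6-H8, and O8-H8 is gone. C6-C1, a triple bond on the left-hand side, is drawn as a double bond on the right-hand side, and the single bond between sulfur and oxygen is drawn as a double bond. The one group that is changed sits on S7, an atom whose bonds change, on both sides of each reaction. In the 3-pyridyl member, a ring carbon of the pyridine is bonded to S7, and the ring nitrogen lies further off. In the (methoxycarbonyl)methyl member, a methylene carbon is bonded to S7, and the ester group lies further off.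

The level B3LYP-D3(BJ)/def2-SVP and electronic energy are common to the four reaction energies; the four numbers rest on the structures optimised in the gas phase; a reaction energy is, for both members, the difference between the separate, relaxed molecules of the two sides, left-hand side subtracted from right-hand side; two reaction energies within 1.0 kcal/mol of each other are too close to call; otherwise the more negative one is named as the lower.

In the gas phase, -25.9 kcal/mol is computed as the reaction energy of the 3-pyridyl member, -25.2 kcal/mol as that of the (methoxycarbonyl)methyl member; with a difference of 0.7 kcal/mol no lower member is named.

The reaction energies in a conductor-like polarizable continuum model of acetonitrile are -23.9 kcal/mol (the 3-pyridyl member) and -25.8 kcal/mol (the (methoxycarbonyl)methyl member): a difference of 1.9 kcal/mol, and the (methoxycarbonyl)methyl member lies lower.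

On paper, the (methoxycarbonyl)methyl member's reaction forwards and the 3-pyridyl member's backwards add up to an exchange, whose energy is the (methoxycarbonyl)methyl member's reaction energy less the 3-pyridyl member's.

From the gas phase to the conductor-like model of acetonitrile, +2.0 kcal/mol is the shift of the 3-pyridyl member's reaction energy and -0.6 kcal/mol that of the (methoxycarbonyl)methyl member's; that takes the difference from +0.7 kcal/mol to -1.9 kcal/mol: a change of 2.6 kcal/mol.

For this class the count runs over 279 pairs, which draw on 200 reactions: by size, reaction energies shift by 0.9 kcal/mol in the median and differences change by 0.5 kcal/mol; eight in ten differences change by no more than 1.0 kcal/mol; ranking is possible in the gas phase for 191 pairs: in the conductor-like model of acetonitrile the ranking comes out the same in 176, opposite in none, too close to call in 15; the pairs counted for the class include this pair.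

For one more pair from the class, take the difference as it stands in the gas phase and use that value in the conductor-like model of acetonitrile: eight pairs out of ten stay within 1.0 kcal/mol; in 176 of the 191 ranked pairs the lower member stays the same; a difference changes by 0.5 kcal/mol in the median, a reaction energy on its own shifts by 0.9 kcal/mol: more, though not twice as much; whether the continuum model is right in itself, these counts do not say.

This pair: a change of 2.6 kcal/mol in the difference, outside the 1.0 kcal/mol that covers eight pairs in ten; no ranking can be given in the gas phase; in the conductor-like model of acetonitrile the (methoxycarbonyl)methyl member is the lower.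

How often such an estimate holds was counted on some computed cases of the class; for further cases it may hold less often.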